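One step, drawn with its labels: `C[C:5](=O)[O:4]/[CH:2]=[CH:6]\[C:3](c1c(F)c(F)c(F)c(F)c1F)=[O:7]>>C[C:5](=O)[O:7]/[C:3](c1c(F)c(F)c(F)c(F)c1F)=[CH:6]\[CH:2]=[O:4]`.

The forecaster thought first of the price of this shift. C5 would have to give up much of its carbonyl character, and the bridge of C2, C6 and C3 would have to reorganise its pi system as well. The forecaster judged that this cost should be real but payable.

The step drawn here, read from left to right, is a 1,5-shift of an acyl group between the two oxygens of an enol ester of a 1,3-dicarbonyl compound.

What must change between the two drawings? On the left, O4 carries the acetyl group and O7 is the ketone oxygen on C3, the carbon that bears the pentafluorophenyl ring. On the right, O7 carries the acetyl group and C2 has become an aldehyde carbon with O4 as its oxygen. O7-C5 forms and O4-C5 breaks. Along the bridge, C2-O4 rises to a double bond, O7-C3 drops to a single bond, C3-C6 rises to a double bond and C6-C2 drops to a single bond.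

Where on the path should the transition state lie? The forecaster reasoned that the aryl ring would trade its conjugation with a ketone for conjugation with the enol-ester double bond. The two sides should therefore be close in energy. The transition state should then be central, with both partial bonds to C5 of comparable length.

Which of those two bonds should be the longer one? The forecaster reasoned that the pentafluorophenyl group would pull electron density from O7 and weaken it as a nucleophile toward C5. The forming O7-C5 contact should then be a little longer than the breaking O4-C5 contact. A weaker nucleophile at O7 should also add to the barrier, on top of the price of the carbonyl and the bridge.

How high is the climb? Barriers are counted from the reactant at its lowest located minimum; unless something else is named they are given in electronic energy, in the gas phase, at ωB97M-V/def2-TZVP//B3LYP-D3(BJ)/def2-SVP. For this shift the calculation arrives at a barrier in electronic energy above the reactant at its lowest located minimum at ωB97M-V/def2-TZVP//B3LYP-D3(BJ)/def2-SVP in the gas phase that comes to 18.8 kcal/mol. The blind forecast of 28.0 kcal/mol for the barrier in electronic energy above the reactant at its lowest located minimum at ωB97M-V/def2-TZVP//B3LYP-D3(BJ)/def2-SVP in the gas phase was 9.2 kcal/mol too high. The other energy of the step is a reaction energy in electronic energy between the separate, relaxed molecules of the two sides at ωB97M-V/def2-TZVP//B3LYP-D3(BJ)/def2-SVP in the gas phase that comes to 2.8 kcal/mol.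

What kind of point stands at the top? The optimised structure there has a single imaginary frequency of 394i cm-1. Along the path the bonds change in one stage.

How far from C5 do the two oxygens stand? The path opens with an O4-C5 distance of 1.40 Å at the reactant end of the path. At the top the calculation finds an O4-C5 distance of 1.79 Å at the transition state. The forecast of 1.92 Å for O4-C5 was 0.13 Å too long, which counts as a hit. On the other side of C5 the same structure has an O7-C5 distance of 1.78 Å. The forecast of 2.02 Å for O7-C5 was 0.24 Å too long. The path closes with an O7-C5 distance of 1.40 Å at the product end of the path. Set side by side, O7-C5 at the transition state, 1.78 Å, and O4-C5, 1.79 Å, are about the same.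

What do the bonds themselves look like at the top? The bond orders are of Wiberg's kind, in the IAO basis and the charges are IAO charges, at B3LYP-D3(BJ)/def2-SVP. Around C5 stand a bond order of 0.43 for O7-C5 at the transition state and a bond order of 0.43 for O4-C5. The carbons of the bridge are joined by a bond order of 1.35 for C3-C6 and a bond order of 1.37 for C6-C2. The bonds from the bridge to the oxygens show a bond order of 1.46 for C2-O4 and a bond order of 1.41 for O7-C3.

How far has the change gone by that point? O7-C5 has made 45% of its change in bond order, and O4-C5 has made 55% of its change in bond order. The two forming and breaking bonds have made 50% of their change in bond order on average, with a synchronicity of 0.90 at the transition state. In the motion across the top, of the stretching of the two forming and breaking bonds in the imaginary mode, O7-C5 makes up 46%. As for the look of the transition state, the blind forecast that the transition state would be central holds: the transition state is central.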